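What do the two molecules of this step become, bond by bond, and how does the step stand in its class?

In the nitrile oxide `C=C[C:4]#[N+:5][O-:6]` a vinyl group sits on C4, the carbon of the triple bond to N5, and N5, formally positive, carries O6, formally negative. In the aldehyde `CO[C@@H](C)[CH:1]=[O:7]` the carbonyl carbon C1 holds a hydrogen and a stereogenic carbon bearing a methoxy group and a methyl group, and O7 is the carbonyl oxygen. The product is `C=C[C:4]1=[N:5][O:6][C@H:1]([C@H](C)OC)[O:7]1`. As drawn, from left to right, this step is a 1,3-dipolar cycloaddition of a nitrile oxide to a carbonyl group.

Two bonds are new on the product side: C4-O7 and O6-C1, each joining an end of the nitrile oxide to an end of the carbonyl group. They close a five-membered ring of C4, N5, O6, C1 and O7, and the product carries no formal charges. No pair of atoms bonded on the left comes apart. C4-N5, triple on the left, stands double in the ring, and O7-C1 drops to a single bond. C1 has four different neighbours in the product, hydrogen, O6, O7 and the side-chain carbon, and is drawn with a defined configuration, a new stereocentre next to the one from the aldehyde.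

The two levels differ in how the energy is computed, not in the structures: the geometries are those of B3LYP-D3(BJ)/def2-SVP; each reaction energy is taken between the separate, relaxed molecules of the two sides; the comparison is of electronic energies in the gas phase. For this step the calculation gives a reaction energy of -31.0 kcal/mol at B3LYP/def2-SVP and of -36.1 kcal/mol at B3LYP-D3(BJ)/def2-SVP; the shift is -5.1 kcal/mol. For this class (73 counted steps), the shift has its median at -5.1 kcal/mol; -5.7 kcal/mol to -4.2 kcal/mol holds eight of ten; this step is among those counted and lies inside that span. With a further step of this class in hand, the class's rule gives that step's reaction energy at B3LYP-D3(BJ)/def2-SVP as the one at B3LYP/def2-SVP less 5.1 kcal/mol, with a margin of 0.9 kcal/mol, as far as that span reaches from the median; that margin is on the change of level alone. Worked on this step, -31.0 kcal/mol less 5.1 kcal/mol makes -36.1 kcal/mol: the value at B3LYP-D3(BJ)/def2-SVP, to the tenth.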